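The question is this: in the step `[CH3:4][OH:6].C/[N:2]=[CH:9]/C1OCCO1>>[CH2:4]=[O:6].C[NH:2][CH2:9]C1OCCO1`, which bonds have to be made and broken between the named atoms, what stands at each reacting atom, and how high is the barrier? As drawn, from left to right, this step is an uncatalysed transfer of two hydrogens from an alcohol to an imine. H4-C9 and H6-N2 have to be made, and H4-C4 and O6-H6 have to be broken. Two further bonds change their order: C4-O6 rises to a double bond and C9-N2 drops to a single bond. The alcohol is methanol, `[CH3:4][OH:6]`. Its carbon C4 carries three hydrogens, one of them H4, and its oxygen O6 carries H6. The imine is `C/[N:2]=[CH:9]/C1OCCO1`. A methyl group stands on N2, and at the other end of the double bond C9 carries one hydrogen and a ring. That ring has five atoms, three carbons and two oxygens, and it is joined to C9 through the carbon that lies between the two ring oxygens. None of the ring's bonds stands among those that change. The two hydrogens come from the neighbouring atoms C4 and O6 and go to the neighbouring atoms C9 and N2: from carbon to carbon for H4, from oxygen to nitrogen for H6. All the species are drawn neutral. Of the products, `[CH2:4]=[O:6]` is formaldehyde, with C4 bearing two hydrogens and doubly bonded to O6. The other, `C[NH:2][CH2:9]C1OCCO1`, is a secondary amine: N2 now bears the methyl group, the former H6 and C9, and C9 bears two hydrogens, one of them the former H4, next to the intact ring. Electronic energies in the gas phase, barriers from the separated molecules; both levels on geometries from B3LYP-D3(BJ)/def2-SVP. From M06-2X/def2-TZVP to ωB97M-V/def2-TZVP this step's barrier goes from 29.3 kcal/mol to 29.7 kcal/mol: by +0.4 kcal/mol. Over 50 steps of the class, computed alike, that change has a median of -0.2 kcal/mol; its middle eight tenths run from -0.7 kcal/mol to +0.2 kcal/mol: this step lies over the upper end of that span. The class's median move, -0.2 kcal/mol, is small: what counts on a next step of this class computed alike is the allowance: the barrier at M06-2X/def2-TZVP with the median added came within 0.5 kcal/mol of the barrier at ωB97M-V/def2-TZVP in eight of ten or more of these steps. For this step the sum did not come within the allowance: 29.1 kcal/mol, 0.6 kcal/mol from its barrier at ωB97M-V/def2-TZVP; taken as it is, the barrier at M06-2X/def2-TZVP misses that at ωB97M-V/def2-TZVP by 0.4 kcal/mol; this step is one of the 50 steps counted.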